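`CC(=O)[C:3]1=[CH:4][C@H:9](C)[S:2](=O)(=O)[CH2:1]1>>CC(=O)[C:3](/[CH:4]=[CH:9]/C)=[CH2:1].O=[S:2]=O`

`COc1ccc([C:3]2=[CH:4][C@H:9](C)[S:2](=O)(=O)[CH2:1]2)cc1>>COc1ccc([C:3](/[CH:4]=[CH:9]/C)=[CH2:1])cc1.O=[S:2]=O`

Taken from left to right as drawn, each of the two reactions is a cheletropic loss of sulfur dioxide from a 3-sulfolene to a diene.

One group is swapped, and it is the group on C3: the acetyl member has an acetyl group there, attached through its carbonyl carbon, and the 4-methoxyphenyl member has a 4-methoxyphenyl group, attached through the ring carbon opposite the methoxy group.

Left-hand side, both members: one molecule, a five-membered ring of C1, S2, C3, C4 and C9. S2 is a sulfur with two oxygens, bonded to C1 and C9. C1 is a methylene carbon, C9 is a stereocentre carrying a methyl group, and C3 and C4 share the ring's double bond.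

Right-hand side, both members: two molecules, an open-chain diene and sulfur dioxide, the latter made of S2 and its two oxygens. Bonds gone: C9-S2 and C1-S2, and with them the ring. C9-C4 rises to a double bond. C3-C1 rises to a double bond. C4-C3 drops to a single bond. The diene's chain runs C1, C3, C4, C9, with the methyl group on C9 at one end and the stereocentre gone.

The changed group sits directly on an atom whose bonds change, on both sides. In the ring, C3 is next to C1 and C4, and the group's point of attachment is two bonds from S2. In the diene, C3 is an inner carbon between C1 and C4.

Right-hand side less left-hand side, taken between the separate, relaxed molecules of the two sides: that is either member's reaction energy; the structures of reactants and products were optimised once, at B3LYP-D3(BJ)/def2-SVP, and both levels use them; what is compared throughout is the electronic reaction energy in the gas phase; which member has the lower, that is the more negative, reaction energy is said only for differences above 1.0 kcal/mol.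

Taken at B3LYP-D3(BJ)/def2-SVP, the reaction energy is 10.8 kcal/mol in the acetyl member's case and 11.1 kcal/mol in the 4-methoxyphenyl member's; with a difference of 0.3 kcal/mol no lower member is named.

The acetyl member has a reaction energy of 20.2 kcal/mol at ωB97M-V/def2-TZVP, the 4-methoxyphenyl member one of 18.9 kcal/mol: the 4-methoxyphenyl member is lower in reaction energy by 1.3 kcal/mol.

The difference, the 4-methoxyphenyl member's reaction energy less the acetyl member's, is itself a reaction energy: that of a formal exchange, the 4-methoxyphenyl member's reaction run forwards and the acetyl member's run backwards.

The step from B3LYP-D3(BJ)/def2-SVP to ωB97M-V/def2-TZVP changes the reaction energy of the acetyl member by +9.4 kcal/mol and that of the 4-methoxyphenyl member by +7.8 kcal/mol; the difference was +0.3 kcal/mol and becomes -1.3 kcal/mol: a change of 1.6 kcal/mol.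

The count for this class covers 397 pairs built from 293 reactions: a pair's difference changes by a median of 0.7 kcal/mol, against 9.1 kcal/mol for a reaction energy alone, both as sizes; in eight pairs out of ten the change is 1.5 kcal/mol or less; a lower member can be named at B3LYP-D3(BJ)/def2-SVP in 300 pairs: at ωB97M-V/def2-TZVP the same member is lower in 269, the other in none, and the call is too close in 31; this pair is one of the pairs counted for the class.

Looking ahead to the next pair of this class, the difference at B3LYP-D3(BJ)/def2-SVP is kept as the estimate at ωB97M-V/def2-TZVP, with 1.5 kcal/mol either way covering eight cases out of ten; of the 300 ranked pairs the ranking survives in 269; a difference changes by 0.7 kcal/mol in the median, a reaction energy on its own shifts by 9.1 kcal/mol: at least twice as much; agreement between the two settings is counted; the accuracy of either level is a separate matter.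

This pair's own difference changes by 1.6 kcal/mol between the two settings, outside the rule's 1.5 kcal/mol; at B3LYP-D3(BJ)/def2-SVP no lower member can be named, while at ωB97M-V/def2-TZVP the 4-methoxyphenyl member lies lower.

How often such an estimate holds was counted on some computed cases of the class; for further cases it may hold less often.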